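Take this step as drawn, and read off the groups on its reacting atoms: `CC[S@@:6](=O)[O:5][CH2:2][C:8]#[C:3]c1cccc(C(F)(F)F)c1>>CC[S:6](=O)(=[O:5])[C:3](c1cccc(C(F)(F)F)c1)=[C:8]=[CH2:2]`. The step drawn here, read from left to right, is a [2,3] rearrangement of a propargyl sulfinate to an allenyl sulfone. What do you see at sulfur? S6 carries an ethyl group, an unlabelled oxygen joined by a double bond, and O5, joined by a single bond, which links S6 to the methylene carbon C2. The reactant is drawn with a defined configuration at S6. And what lies beyond that methylene carbon? C2 is joined to C8, and C8 is one end of a carbon-carbon triple bond. The other end of that triple bond, C3, bears an aryl ring with a trifluoromethyl group meta to the point of attachment. Which bonds must change? C3-S6 forms, and C2-O5 breaks. Now turn to the right-hand side of the drawing. O5-S6 rises to a double bond, which gives S6 two doubly bonded oxygens, with the ethyl group and C3 as its remaining partners, and the drawn configuration at S6 is gone. C8-C2 rises to a double bond, and C3-C8 is drawn as a double bond in place of the triple bond. C2 is now a terminal methylene end, and C3 bears both S6 and the aryl ring. What do the reacting atoms form at the saddle point? They form a ring of five atoms: C3, C8, C2, O5 and S6. Every structure stays as optimised in the gas phase; a solvent model changes the energy alone; the zero of every barrier is the reactant at its lowest located minimum; the level is B3LYP-D3(BJ)/def2-SVP throughout, and the kind of energy is electronic. For this step a barrier of 32.9 kcal/mol in the gas phase stands beside one of 31.0 kcal/mol in a conductor-like polarizable continuum model of acetonitrile; that makes a shift of -1.9 kcal/mol. Across the 85 steps counted in this class, this change of medium moves the barrier by -1.9 kcal/mol in the median; -3.0 kcal/mol to -1.3 kcal/mol covers eight of ten steps; this step does not belong to those counted and lies within that span. Turning to a further step of this class, the estimate of the barrier in the conductor-like model of acetonitrile is the value in the gas phase less 1.9 kcal/mol; that estimate has a margin of 1.1 kcal/mol (so far does the span reach from its median); the margin is as wide as the shift scatters in the class and says nothing of a model's accuracy; more than half of the median shift is margin here (1.1 kcal/mol of 1.9 kcal/mol): the direction carries to a further step, the size much less so. For the step at hand, 32.9 kcal/mol less 1.9 kcal/mol gives 31.0 kcal/mol, the very value computed in the conductor-like model of acetonitrile, to the tenth; had nothing been taken off, 1.9 kcal/mol would lie between the two. A basis as small as def2-SVP describes oxidised sulfur poorly. This step's gas-phase barrier is better taken from ωB97M-V/def2-TZVP, which on the same geometries gives 27.0 kcal/mol.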